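Which bonds have to be made and broken in `C/[N+:8]([CH2-:9])=[CH:2]/C#N.COC[C:6]#[CH:1]>>COC[C:6]1=[CH:1][C@@H:2](C#N)[N:8](C)[CH2:9]1`?

As drawn, from left to right, this step is a 1,3-dipolar cycloaddition of an azomethine ylide to an alkyne.

Two bonds form, C2-C1 and C9-C6, and each joins a carbon of the ylide to a carbon of the alkyne. C1-C6 drops to a double bond, and C2-N8 drops to a single bond. No atom leaves: every atom of the two molecules reappears in the product.

What does the ylide bring? In `C/[N+:8]([CH2-:9])=[CH:2]/C#N` the reacting unit is the three-atom chain of C2, N8 and C9. N8 is drawn with a positive charge and also carries a methyl group. C9 is a methylene end with the negative charge. C2 stands at the other end of the chain, joined to N8 by the drawn double bond, and bears one hydrogen and the cyano group.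

What does the alkyne bring? In `COC[C:6]#[CH:1]` the triple bond is terminal. C1 is the end carbon and bears one hydrogen. C6 bears a methoxymethyl group, a methylene joined through oxygen to a methyl group.

Which end meets which? As drawn, the cyano-bearing carbon C2 bonds to the hydrogen-bearing carbon C1, and the methylene end C9 bonds to C6, the carbon with the methoxymethyl group.

What is new in the product? `COC[C:6]1=[CH:1][C@@H:2](C#N)[N:8](C)[CH2:9]1` holds a five-membered ring with one carbon-carbon double bond. Both formal charges are gone, and the ring nitrogen is a neutral amine nitrogen. C2 is now a stereocentre, drawn as a single configuration.

The geometries come from B3LYP-D3(BJ)/def2-SVP; the barriers, electronic energies in the gas phase, count from the complex of the two partners. Counted from the separated molecules this step's barrier at B3LYP-D3(BJ)/def2-SVP is 0.0 kcal/mol: the two first bind to a complex 5.4 kcal/mol below them, and it is from that complex that the climb to the saddle point starts; so the barriers here count from it. The depth of the complex is no sharp number here: in a double-zeta basis close partners borrow each other's basis functions, and that lowers both the complex and the transition state by a few kcal/mol against the separated molecules.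

The barrier of this step: 5.4 kcal/mol at B3LYP-D3(BJ)/def2-SVP; 6.8 kcal/mol at B3LYP-D3(BJ)/def2-TZVP; the move, +1.4 kcal/mol. The 137 steps of its class computed alike show +0.9 kcal/mol in the median for that change, eight of ten between +0.2 kcal/mol and +1.4 kcal/mol: this step lies at the upper edge of that span. A next step of this class computed alike: its barrier at B3LYP-D3(BJ)/def2-SVP plus the class's median, give or take 0.7 kcal/mol, is what to expect at B3LYP-D3(BJ)/def2-TZVP: it held in eight of ten or more of these steps. For this step too the sum came within the allowance: 6.3 kcal/mol, 0.5 kcal/mol from its barrier at B3LYP-D3(BJ)/def2-TZVP; without the median added the miss is 1.4 kcal/mol; this step is one of the 137 steps counted.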